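Around the reacting atoms of `CC(C)(C)O[C:8]1=[CH:3][S:5][C@H:2]1C>>CC(C)(C)O/[C:8](=[CH:2]\C)[CH:3]=[S:5]` I see a tert-butoxy group, attached through its oxygen, on C8, a methyl group and a hydrogen on C2, and a single hydrogen on C3. As drawn, from left to right, this step is a four-electron ring opening of a 2H-thiete. The left side, `C[C@@H:2]1[S:5][CH:3]=[C:8]1OC(C)(C)C`, is a four-membered ring of C8, C3, S5 and C2, with the ring double bond between C3 and C8 and the sulfur S5 holding C3 and C2 by single bonds. C2 is a stereocentre as drawn. The right side, `C/[CH:2]=[C:8](/[CH:3]=[S:5])OC(C)(C)C`, has no ring: it is an open chain with a thioaldehyde end, S5 double-bonded to C3, joined to an enol ether part, with the tert-butoxy oxygen on C8 and a double bond from C8 to C2. In this drawing C2 is a doubly bonded carbon and no stereocentre. Reading across, S5-C2 breaks, and that is the one bond gone. No pair of atoms is newly joined. S5-C3 rises to a double bond. C8-C2 rises to a double bond. C3-C8 drops to a single bond. One set of geometries, optimised at B3LYP-D3(BJ)/def2-SVP, serves both levels; by reaction energy is meant the difference between the reactant and the product, each at its lowest located minimum; all energies are electronic energies in the gas phase. This step's reaction energy is -1.5 kcal/mol at M06-2X/def2-TZVP and -0.2 kcal/mol at ωB97M-V/def2-TZVP; the shift is +1.3 kcal/mol. Within the class, over 106 counted steps, the shift has a median of +1.4 kcal/mol, eight of ten from +0.6 kcal/mol to +2.1 kcal/mol; this step, one of those counted, lies inside that span. As to a further step of the class, add 1.4 kcal/mol to the value at M06-2X/def2-TZVP, and the result estimates that step's reaction energy at ωB97M-V/def2-TZVP; 0.8 kcal/mol is the margin, that span's farthest reach from its median; that margin is on the change of level alone; a margin of more than half the median (0.8 kcal/mol on 1.4 kcal/mol) leaves the sign of the shift settled in eight cases of ten and its size open between +0.6 kcal/mol and +2.1 kcal/mol: what carries over is which way, not how far. For this step the rule yields -1.5 kcal/mol plus 1.4 kcal/mol, that is -0.1 kcal/mol; the calculation at ωB97M-V/def2-TZVP has -0.2 kcal/mol; the two values lie 0.1 kcal/mol apart, inside the margin; if the 1.4 kcal/mol is left out, the gap comes to 1.3 kcal/mol.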